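Question: for the step `CS/[CH:4]=[CH:8]/[CH:9]=[CH2:1].N#C/[CH:2]=[CH:3]/C#N>>CS[C@H:4]1[CH:8]=[CH:9][CH2:1][C@@H:2](C#N)[C@@H:3]1C#N`, which bonds have to be made and broken, what stands at the reacting atoms, and how far does the barrier depend on the kind of calculation applied to one set of geometries?

The step drawn here, read from left to right, is a Diels-Alder reaction.

Two bonds have to be made, and none has to be broken outright. C1-C2 forms and C4-C3 forms. Each new bond is a carbon-carbon single bond between an end of the four-carbon chain and a carbon of the other molecule. C1-C9 drops to a single bond, C8-C4 drops to a single bond, and C2-C3 drops to a single bond. C9-C8 rises to a double bond.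

One molecule is the diene `[CH2:1]=[CH:9]/[CH:8]=[CH:4]/SC`, an open chain of the four carbons C4, C8, C9 and C1. C4 carries a methylthio group, attached through sulfur, and one hydrogen. C8 and C9 carry one hydrogen each, and C1 is a methylene end. The methylthio group and C9 are drawn trans across C8-C4. The other molecule is the alkene `N#C/[CH:2]=[CH:3]/C#N`, in which C2 and C3 each carry one cyano group and one hydrogen, with the two cyano groups drawn trans across C2-C3. At the saddle point the reacting atoms C1, C9, C8, C4, C3 and C2 form a ring of six atoms.

The product is a cyclohexene whose one ring double bond is C9-C8. C4 now bears the methylthio group within the ring, C2 and C3 each bear a cyano group, and C1 is a ring methylene. C4, C2 and C3 are stereocentres as drawn.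

The geometries come from B3LYP-D3(BJ)/def2-SVP; the barriers, electronic energies in the gas phase, count from the separated molecules.

6.6 kcal/mol at B3LYP-D3(BJ)/def2-SVP, 10.0 kcal/mol at B3LYP-D3(BJ)/def2-TZVP: this step's barrier moves by +3.4 kcal/mol between the two.

Over 3,831 steps of the class, computed alike, that change has a median of +4.1 kcal/mol; its middle eight tenths run from +3.3 kcal/mol to +5.1 kcal/mol: this step lies inside that span.

In eight of ten or more of these steps the class's median, added to the barrier at B3LYP-D3(BJ)/def2-SVP, gave the barrier at B3LYP-D3(BJ)/def2-TZVP to within 1.0 kcal/mol: on a next step of the class computed alike allow for that much.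

Tried on this step: 10.7 kcal/mol expected, 10.0 kcal/mol found at B3LYP-D3(BJ)/def2-TZVP: off by 0.7 kcal/mol, inside the allowance.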